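Read from the drawing, the reaction `C=C/[CH:3]=[N+:9](/C)[CH2-:1].C[C:5]#[C:8]CO>>C=C[C@@H:3]1[N:9](C)[CH2:1][C:5](C)=[C:8]1CO` joins the azomethine ylide `C=C/[CH:3]=[N+:9](\[CH2-:1])C` to the alkyne `C[C:5]#[C:8]CO`. In the ylide, N9 carries a methyl group and stands between C1, an unsubstituted methylene end, and C3, which bears a vinyl group. On the alkyne, C5 has a methyl group and C8 a hydroxymethyl group. The bonds that form are C1-C5 and C3-C8, and the product `C=C[C@H:3]1[C:8](CO)=[C:5](C)[CH2:1][N:9]1C` has a five-membered ring. The second member starts from `[CH2-:1]/[N+:9](C)=[CH:3]\[C:2](C)=O`, with an acetyl group in place of the vinyl group on C3, and the alkyne stays the same. The changed group therefore stands directly on an atom that gains a bond.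

From the structures one would expect the filled orbital of the ylide to mix with the empty orbital of the alkyne. The forecaster expected the acetyl group to pull charge away from C3 and to lower the energy of that filled orbital. It reasoned that the vinyl group would delocalize charge without draining it, and that the filled orbital would stay higher in that member. The forecaster concluded that the vinyl member would have the lower barrier. It also guessed the size of the gap between the two barriers.

What follows is electronic energy at ωB97M-V/def2-TZVP on geometries from B3LYP-D3(BJ)/def2-SVP in the gas phase, with each barrier counted from the separated molecules, wherever nothing else is named. The blind forecast that the vinyl member would have the lower barrier holds: the barrier in electronic energy above the separated molecules at ωB97M-V/def2-TZVP//B3LYP-D3(BJ)/def2-SVP in the gas phase for the acetyl member, 6.9 kcal/mol, is higher than that for the vinyl member, 1.4 kcal/mol. On the size of the gap, the blind forecast of 2.5 kcal/mol for the gap by which the vinyl member would lie below the other, both barriers taken in electronic energy above the separated molecules at ωB97M-V/def2-TZVP//B3LYP-D3(BJ)/def2-SVP in the gas phase, came out 3.0 kcal/mol too small. In the calculation, the barrier in electronic energy above the separated molecules at ωB97M-V/def2-TZVP//B3LYP-D3(BJ)/def2-SVP in the gas phase of the acetyl member lies 5.5 kcal/mol above that of the vinyl member. For comparison, the barrier in electronic energy above the separated molecules at B3LYP-D3(BJ)/def2-SVP in the gas phase for the acetyl member, 3.5 kcal/mol, is higher than that for the vinyl member, -0.7 kcal/mol.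

Now the two transition states. Bond orders are Wiberg bond orders in the IAO basis and charges are IAO charges, at B3LYP-D3(BJ)/def2-SVP. The group stands on C3. The bond to ask about next is C3-C8. C3-C8 at the transition state of the acetyl member, 2.54 Å, is shorter than that bond at the transition state of the vinyl member, 2.60 Å. The other new bond is C1-C5, at the methylene end of the ylide: C1-C5 at the transition state of the vinyl member, 2.33 Å, is longer than that bond at the transition state of the acetyl member, 2.24 Å. Within the vinyl member, C3-C8 at the transition state of the vinyl member, 2.60 Å, is longer than C1-C5, 2.33 Å. Within the acetyl member, C1-C5 at the transition state of the acetyl member, 2.24 Å, is shorter than C3-C8, 2.54 Å. Along the reaction path, the transition state is early in both members. Where the step ends, the reaction energy in electronic energy between the separate, relaxed molecules of the two sides at ωB97M-V/def2-TZVP//B3LYP-D3(BJ)/def2-SVP in the gas phase for the acetyl member, -74.0 kcal/mol, is higher than that for the vinyl member, -82.4 kcal/mol.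

The charges on the reacting carbons remain. On C3, the atom that carries the changed group, the charge on C3 at the transition state of the vinyl member, -0.13 e, is more positive than that at the transition state of the acetyl member, -0.20 e. The forecaster's expectation that the acetyl group would pull charge away from C3 is not borne out by these transition-state charges. Across on the alkyne, the charge on C5 at the transition state of the vinyl member, -0.08 e, and that at the transition state of the acetyl member, -0.07 e, are about the same. At the methylene end of the ylide, the charge on C1 at the transition state of the acetyl member, -0.20 e, is more positive than that at the transition state of the vinyl member, -0.27 e. How does the barrier go with the charge on C1 at the transition state?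

In this pair the lower barrier in electronic energy above the separated molecules at ωB97M-V/def2-TZVP//B3LYP-D3(BJ)/def2-SVP in the gas phase goes with the more negative charge on C1 at the transition state.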